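`O=C(C(F)(F)F)[C:6]#[N+:8][S-:4].C/[CH:2]=[N:3]/c1ccc(Cl)cc1`

Notes on this step. Bonds to make: C6-N3 and S4-C2. The reaction as drawn: `O=C(C(F)(F)F)[C:6]#[N+:8][S-:4].C/[CH:2]=[N:3]/c1ccc(Cl)cc1>>C[C@H:2]1[S:4][N:8]=[C:6](C(=O)C(F)(F)F)[N:3]1c1ccc(Cl)cc1`. As drawn, from left to right, this step is a 1,3-dipolar cycloaddition of a nitrile sulfide to an imine.

On the left, C6 sits between the carbonyl carbon and N8, with a triple bond drawn from C6 to N8, and N8 carries S4. The carbonyl carbon also bears a trifluoromethyl group. In the imine, C2 bears a methyl group and a hydrogen, N3 bears the chlorophenyl ring, and a double bond is drawn between C2 and N3. For later: by bond order is meant the Wiberg bond order in the IAO basis. As drawn, N8 has the formal plus charge and S4 the formal minus charge.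

On the right, C6 is bonded to N3 and S4 to C2, so C2, N3, C6, N8 and S4 close a ring. The product holds a five-membered ring as drawn. C6-N8 is drawn triple on the left and double on the right. N3-C2 drops to a single bond. The chlorophenyl ring stays on N3, the methyl group on C2, and the carbonyl carbon on C6. S4 stays bonded to N8.

Now the energies. The level is B3LYP-D3(BJ)/def2-SVP in the gas phase, the energies are given in electronic energy and a barrier is counted from the complex of the two partners, unless something else is named.

Where does the transition state lie? 24% of the stretch of the path in which the bonds change lies before the transition state. Look at C6-N3 and S4-C2 there. 24% of the way along the stretch of the path in which the bonds change, the electronic energy at B3LYP-D3(BJ)/def2-SVP in the gas phase lies 9.5 kcal/mol above the complex of the two partners; C6-N3 measures 2.00 Å (bond order 0.35), S4-C2 measures 3.06 Å (0.13). For the step, the calculation finds a 9.5 kcal/mol barrier in electronic energy above the complex of the two partners at B3LYP-D3(BJ)/def2-SVP in the gas phase. Beside it stands a 10.4 kcal/mol barrier in electronic energy above the complex of the two partners at ωB97M-V/def2-TZVP//B3LYP-D3(BJ)/def2-SVP in the gas phase.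

How far have the two forming bonds come at the transition state? The two forming bonds have made 22% of their change in bond order at the transition state, on average: by that measure (under 40% early, over 60% late) it is early; where it lies on the way, in per cent of the stretch, is another measure. Which one has come further? C6-N3 is further along than S4-C2 at the transition state.

Do C6-N3 and S4-C2 change together or one after the other? Along the path C6-N3 changes before S4-C2. At which points of the stretch does each of the two reach the middle of its change? C6-N3 is half changed at 32% of the stretch of the path in which the bonds change, and S4-C2 is half changed at 62% of that stretch. The path has a single stage.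

Now C6-N3 and S4-C2 once more. 76% of the way along the stretch of the path in which the bonds change, the electronic energy at B3LYP-D3(BJ)/def2-SVP in the gas phase lies 12.8 kcal/mol below the complex of the two partners; C6-N3 measures 1.45 Å (bond order 0.96), S4-C2 measures 2.27 Å (0.68). The point at 76% of that stretch is not the path's end: its energy stands 14.2 kcal/mol above the minimum at the product end of the path. The step has a reaction energy that comes to -27.0 kcal/mol in electronic energy between the minima at the two ends of the path at B3LYP-D3(BJ)/def2-SVP in the gas phase. For steps of this kind the more reliable ωB97M-V/def2-TZVP puts the reaction energy about 11 kcal/mol lower than B3LYP-D3(BJ)/def2-SVP does, which would make it about -38 kcal/mol for this step.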